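`[Au+:3]<-1(<-[C:4](c2cc(ccc2[NH2:1])-c2ccc(cc2)NC2[C@@H](OCC)OC(C=2Cl)=O)#[C:5]1C)<-[P:2](C(C)C)(C(C)C)C(C)C`

Start at the metal and read what sits on Au3 in this step: `[Au+:3]<-1(<-[C:4](c2cc(ccc2[NH2:1])-c2ccc(cc2)NC2[C@@H](OCC)OC(C=2Cl)=O)#[C:5]1C)<-[P:2](C(C)C)(C(C)C)C(C)C>>[Au:3]([C:4]1c2cc(ccc2[NH2+:1][C:5]=1C)-c1ccc(NC2=C(Cl)C(O[C@@H]2OCC)=O)cc1)<-[P:2](C(C)C)(C(C)C)C(C)C`. The ligands of Au3 at the start include triisopropylphosphine. The other ligand on Au3 is the alkyne C4-C5, with a methyl group on C5 and a benzene ring on C4. Arrows mark ligand atoms that lend electrons to the metal, and arrows from neighbouring carbons stand together for one side-on hold. That ring bears the amino nitrogen N1 on the carbon next to the one holding C4, and it links onward to a second benzene ring, whose amino nitrogen carries a chlorinated lactone ring with an ethoxy group. By the drawing, C5-N1 forms while Au3-C5 breaks. The end drawing has a five-membered ring of N1, C5, C4 and two aromatic carbons, with gold on C4 alone. What happens here is the attack of an ortho heteroatom on an aryl alkyne bound to gold. In that end drawing N1 is an ammonium centre inside the new ring. Both energies and geometries were obtained with OrbMol v2 (a neural network potential). The system is a cation with one charge, treated without a counterion.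

The forecaster saw the structures, the type of step, the method and a remark on the start, but no number. It began with the gold centre, which the strongly donating phosphine had made electron-rich, and it took the alkyne to be only moderately activated. The forecaster reasoned that gold had to slip toward C4 until it was sigma-bound there, leaving C5 as the electrophilic end; it judged that the methyl group on C5 helped by carrying developing positive charge, while the aryl group on C4 pulled the polarisation the other way at some cost. It judged N1 a decent nucleophile, though part of its lone pair was shared with a ring tied into the extended biaryl system, and it reasoned that the tether forced an endo approach that bent the alkyne away from linearity. With a bare cation offering no outside help but a nucleophile already nearby, the forecaster settled on a moderate barrier. It reasoned that the product, a vinyl gold species with a fully charged ammonium nitrogen, gave up the nitrogen's share in the aromatic system of the new ring, yet it judged a new carbon-nitrogen sigma bond and a strong gold-carbon sigma bond worth more than the lost alkyne pi bond, which pointed to moderate exothermicity. At the saddle point it pictured the forming bond as still long and gold already slipped, stretched away from C5 and almost sigma-bound.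

OrbMol v2 was fitted to ωB97M-V/def2-TZVPD, and a small network trained at that level on like steps corrected its electronic energies. The electronic energies hold no zero-point energy. Barriers count from the first minimum, in gas-phase electronic energy, if nothing else is said. The step has a barrier that comes to 14.0 kcal/mol in electronic energy. The barrier belongs to a single initial conformer. The step ends 6.3 kcal/mol below its start in electronic energy. It also has an activation barrier of 20.3 kcal/mol in electronic energy for the way back. Next comes 14.6 kcal/mol as the free energy of activation at 298 K and one atmosphere (low modes after Grimme). In free energy at 298 K, the end minus the start is -2.0 kcal/mol. The correction enters the electronic energy only, and the thermal terms are the potential's own.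

Now the geometry. C5-N1 goes from 2.32 Å at the top of the barrier to 1.52 Å in the final form. Au3-C5 moves from 2.29 Å in the starting form to 2.74 Å at the top of the barrier and to 3.10 Å in the final form. Au3-C4 moves from 2.28 Å through 2.11 Å at the top of the barrier to 2.07 Å. At the top of the barrier C4-C5 measures 1.26 Å; it is 1.23 Å in the starting form and 1.33 Å in the final form. At the top of the barrier the angle Au3-C4-C5 comes to 106°; it is 75° in the starting form and 130° in the final form. The angle P2-Au3-C4 goes from 175° at the top of the barrier to 176° in the final form. In the starting form Au3-P2 is 2.31 Å, at the top of the barrier 2.31 Å, in the final form 2.32 Å.

Against the forecast, the energies come first. The guess for the barrier in electronic energy, 12.0 kcal/mol, proved 2.0 kcal/mol too low. The guess for the end minus the start in electronic energy, -9.0 kcal/mol, lay 2.7 kcal/mol too low. Then the distances. On C5-N1 at the transition state the forecaster named 2.05 Å, which is 0.27 Å too short. The guess for Au3-C5 at the saddle point, 2.75 Å, came out 0.01 Å too long.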